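Start with what the drawing settles, before any number is trusted: `Br[C:9]([CH:4]=[CH2:7])=[CH2:5].CC/[CH:3]=[N:1]/C>>CC[C@@H:3]1[CH2:5][C:9](Br)=[CH:4][CH2:7][N:1]1C`. This is the bromo member. The diene carries its bromine on C9, while the imine has an ethyl group on C3 and a methyl group on N1. Two bonds form, C5-C3 and C7-N1, and a ring of six atoms closes. C3-N1 drops to a single bond, as do C4-C7 and C5-C9, while C9-C4 rises to a double bond.

The methyl member starts from `[CH2:7]=[CH:4][C:9](=[CH2:5])C`, with a methyl group on C9 in place of the bromine; the imine stays as it was. C9 forms neither of the new bonds. It stands next to C5, an atom that does, and the varied group sits on it.

What has to be known, then? Does the swap touch the barrier at all, and in which direction? Does its mark show at C5-C3, beside the group, or does it reach C7-N1 at the far end of the diene?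

Before any energy is trusted, its terms have to be stated: unless something else is named, barriers are counted from the separated molecules and given in electronic energy, in the gas phase, at ωB97M-V/def2-TZVP//B3LYP-D3(BJ)/def2-SVP. In the calculation, going from the bromo member to the methyl member raises the barrier in electronic energy above the separated molecules at ωB97M-V/def2-TZVP//B3LYP-D3(BJ)/def2-SVP in the gas phase by 2.8 kcal/mol, from 22.7 kcal/mol to 25.5 kcal/mol. How far does that gap hang on the method? As computed, the barrier in electronic energy above the separated molecules at B3LYP-D3(BJ)/def2-SVP in the gas phase for the bromo member, 16.9 kcal/mol, is lower than that for the methyl member, 19.9 kcal/mol.

A barrier alone leaves the geometry open, and the transition states have to be examined bond by bond. Take C5-C3 to begin with, the bond beside the group: how long is it in each member? The optimised structures answer that C5-C3 at the transition state of the methyl member, 2.35 Å, is shorter than that bond at the transition state of the bromo member, 2.51 Å. And C7-N1, at the other end? Here C7-N1 at the transition state of the bromo member, 1.91 Å, is shorter than that bond at the transition state of the methyl member, 1.97 Å.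

A distance is one measure of progress, and a sceptic wants a second. By bond order is meant the Wiberg bond order in the IAO basis, at B3LYP-D3(BJ)/def2-SVP. How far have the forming bonds come? By that measure, the mean share of their change in bond order that the two forming bonds have made at the transition state of the bromo member, 37%, and that at the transition state of the methyl member, 39%, are about the same. Which of the two is further along in the bromo member? In the calculation, at the transition state of the bromo member, C7-N1 is further along than C5-C3. How evenly do they change in each member? Computed for the pair, the synchronicity at the transition state of the methyl member, 0.82, is larger than that at the transition state of the bromo member, 0.68. Where on the path do these saddle points stand? Along the reaction coordinate, the transition state is early in both members.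

Where does the step end? For the products, the reaction energy in electronic energy between the separate, relaxed molecules of the two sides at ωB97M-V/def2-TZVP//B3LYP-D3(BJ)/def2-SVP in the gas phase for the bromo member, -34.0 kcal/mol, is lower than that for the methyl member, -32.4 kcal/mol.

Does the C7-N1 distance at the transition state go along with the barrier in this pair?

In this pair the lower barrier in electronic energy above the separated molecules at ωB97M-V/def2-TZVP//B3LYP-D3(BJ)/def2-SVP in the gas phase goes with the shorter C7-N1 distance at the transition state.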